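`CN[N:6]([C:8](=O)O)[CH:5]=[CH2:7]`

How do the atoms rearrange in this step, and how far does its barrier depend on the calculation behind it?

Start with the bonds that have to be made and broken: C7-C8 has to form, and C8-N6 has to break. The reaction as drawn is `CN[N:6]([C:8](=O)O)[CH:5]=[CH2:7]>>CN/[N:6]=[CH:5]/[CH2:7][C:8](=O)O`. A class means here the same pattern of bonds that form, break or change their order, between the same elements; its members are steps of two public data sets, computed anew.

The reactant is one open-chain molecule, and N6 carries three groups. One is a methylamino group, joined to N6 through a second nitrogen that bears a hydrogen and a methyl group. Another is a carboxyl group: its carbon is C8, which bears a carbonyl oxygen and a hydroxyl group. The third is a vinyl group: C5 bears one hydrogen and is joined to N6, while C7 is the methylene end, double-bonded to C5. N6 bears no hydrogen, and C8 has no bond to either vinyl carbon as drawn.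

Now take the changes one at a time. C8-N6 breaks and C7-C8 forms, so the carboxyl group leaves N6 and ends up on C7 with both its oxygens in place. C5-N6 rises to a double bond, and C7-C5 drops to a single bond. At the transition state, N6, C5, C7 and C8 form a ring of four atoms. The methylamino group stays on N6 throughout.

New in the product are the C7-C8 bond and the double bond between C5 and N6: C7 is now a methylene carrying the carboxyl group, and the molecule is a hydrazone.

Both barriers are electronic energies in the gas phase, counted from the minimum at the reactant end of the path, on geometries from B3LYP-D3(BJ)/def2-SVP. The barrier of this step: 55.0 kcal/mol at M06-2X/def2-TZVP; 54.1 kcal/mol at ωB97M-V/def2-TZVP; the move, -0.9 kcal/mol. That move has a median of -1.6 kcal/mol in its class (196 steps computed alike) and runs from -2.2 kcal/mol to 0.0 kcal/mol in eight of ten: this step lies inside that span. For a next step of this class computed alike: add the class's median to the barrier at M06-2X/def2-TZVP and allow for 1.6 kcal/mol: in eight of ten or more of these steps the sum lay that near the barrier at ωB97M-V/def2-TZVP. On this step itself 55.0 kcal/mol with the median added gives 53.4 kcal/mol, 0.7 kcal/mol from the 54.1 kcal/mol at ωB97M-V/def2-TZVP: within that allowance; with nothing added the two barriers lie 0.9 kcal/mol apart; this step is itself among the 196 steps counted.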